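The bonds that have to be made and broken stand in the labelled reaction `CCC[C:8](/[CH:7]=[CH:6]\[CH:5]=[CH2:9])=[O:1]>>CCC[C:8]1=[CH:7][CH:6]=[CH:5][CH2:9][O:1]1`. As drawn, from left to right, this step is a 6 pi electrocyclic ring closure. One new bond forms, C9-O1, and none breaks; the five other changes are changes of bond order between atoms that stay bonded to one another. The reactant is an open-chain ketone that also holds two carbon-carbon double bonds. Double and single bonds alternate along its reacting chain: O1 is double-bonded to C8, C8 is single-bonded to C7, C7 is double-bonded to C6, C6 is single-bonded to C5, and C5 is double-bonded to C9. The double bond between C6 and C7 is drawn cis, with C8 and C5 on the same side of it. The carbonyl carbon C8 bears a propyl group, the one substituent on the reacting chain. C7, C6 and C5 each bear one hydrogen, and the terminal methylene carbon C9 bears two. O1 bears no hydrogen, and neither molecule carries a formal charge. As C9-O1 closes the chain, C8-O1 drops to a single bond, C7-C8 rises to a double bond, C6-C7 drops to a single bond, C5-C6 rises to a double bond, and C9-C5 drops to a single bond. The product holds a new six-membered ring of one oxygen and five carbons. In this cyclic enol ether, O1 bears two single bonds, C9 is a ring methylene, and C8 bears the propyl group and a double bond to C7. Both barriers are electronic energies in the gas phase, counted from the reactant at its lowest located minimum, on geometries from B3LYP-D3(BJ)/def2-SVP. From B3LYP/def2-SVP to B3LYP-D3(BJ)/def2-SVP this step's barrier goes from 23.3 kcal/mol to 21.9 kcal/mol: by -1.4 kcal/mol. For that change the class's median is -1.5 kcal/mol over 171 steps computed alike; eight of ten lie between -3.3 kcal/mol and -1.0 kcal/mol; this step lies inside that span. A next step of this class computed alike: its barrier at B3LYP/def2-SVP plus the class's median, give or take 1.8 kcal/mol, is what to expect at B3LYP-D3(BJ)/def2-SVP: it held in eight of ten or more of these steps. For this step too the sum came within the allowance: 21.8 kcal/mol, 0.1 kcal/mol from its barrier at B3LYP-D3(BJ)/def2-SVP.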